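At the reactant end of the path, before any bond has started to change, there are two separate ketenes, and the reaction as drawn is `CC[CH:1]=[C:5]=O.FC=[C:9]=[O:4]>>CC[C@@H:1]1[C:5](=O)[O:4]/[C:9]1=C/F`. As drawn, from left to right, this step is a [2+2] cycloaddition of two ketenes to a 4-alkylidene beta-lactone (the diketene type).

Take the ethyl-bearing ketene. Its terminal carbon, C1, carries one hydrogen and an ethyl group and is double-bonded to C5, the central ketene carbon. C5 is in turn double-bonded to an unlabelled oxygen. The fluorine-bearing ketene has its central carbon, C9, double-bonded to the oxygen O4. C9 is also double-bonded to an unlabelled terminal carbon, which carries one hydrogen and a fluorine atom. Of the reacting atoms, C1 bears the ethyl group directly. The fluorine stands one atom away from C9, on the neighbouring carbon. C5 and O4 bear no substituent beyond the atoms of their ketene chains.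

Two bonds form. C1-C9 is a new carbon-carbon bond between the terminal carbon of the ethyl-bearing ketene and the central carbon of the fluorine-bearing one. C5-O4 is a new carbon-oxygen bond between the central carbon of the ethyl-bearing ketene and the oxygen of the fluorine-bearing one. No bond breaks as drawn. C1-C5 drops to a single bond, and C9-O4 drops to a single bond. The ethyl-bearing ketene therefore gives up its carbon-carbon double bond and keeps its carbon-oxygen double bond, while the fluorine-bearing ketene gives up its carbon-oxygen double bond and keeps its carbon-carbon double bond.

The product holds a four-membered ring of C1, C5, O4 and C9. Going round it, C1 is joined to C5, C5 to O4, O4 to C9, and C9 to C1. C1 is now a ring carbon with its hydrogen and ethyl group, and it is drawn as a stereocentre. C5 is the carbonyl carbon of the lactone, with its oxygen outside the ring. O4 is the ring oxygen, bonded to both C5 and C9. C9 carries the double bond outside the ring, to the carbon that bears the fluorine and the hydrogen, and the geometry of that double bond is specified in the drawn product.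

A bond's progress is the share made of its change in Wiberg bond order from end to end of the path; the energies, electronic, in the gas phase, at B3LYP-D3(BJ)/def2-SVP, count from the complex of the two partners. 11.8 kcal/mol is the barrier, -37.0 kcal/mol the reaction energy. The saddle point has C1-C9 at 1.68 Å (bond order 0.68) and C5-O4 at 2.50 Å (bond order 0.12). There the two forming bonds have come 40% of their way on the mean; in its class, 251 steps computed alike, the median is 33% and eight of ten lie between 26% and 44%: this step lies inside that span. Of these steps the half with a reaction energy of -30.8 kcal/mol or under has its saddle points at a median of 28%, the other half at 39%: in this class the bonds have come less far at the saddle points of the more downhill steps; this step is of the more downhill half. Three classes, computed alike and ordered by their median reaction energies, each with that median and, behind it, the median of how far the bonds have come at its saddle points: 46 steps of the kind a 1,3-dipolar cycloaddition of a nitrile ylide to an alkyne: -91.5 kcal/mol, 16%; this step's own class, 251 steps: -30.8 kcal/mol, 33%; 45 steps of the kind a loss of dihydrogen from a cyclohexa-1,4-diene to an arene: -3.4 kcal/mol, 47%. Of every 100 steps of this step's class 97 have the bond in C1-C9's place further along at the saddle point, 0 the one in C5-O4's place, and in 3 the two are level or no call can be made; in this step C1-C9 is the further along. In this step's class the bonds have come within 11 points of the class's median in eight of ten or more of the steps: so much to allow for on a next step of the class; less far the more downhill that next step is.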